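Study notes, forecast versus calculation. The forecaster had the drawn structures, the bonds that change, the level, the medium and the question, and it had no number from the calculation. So everything it had to go on is in this line: `CS[C:8]([O:9][C@@H:2](CCOC(C)=O)[CH2:4]C)=[S:7]>>CC(=O)OCC/[CH:2]=[CH:4]/C.CS[C:8](=[O:9])[SH:7]`

The step drawn here, read from left to right, is a Chugaev elimination.

Reading the left side of `C[CH2:4][C@H:2](CCOC(C)=O)[O:9][C:8](=[S:7])SC`: O9 joins C2 to C8, and C8 carries the methylthio group and S7, the sulfur double-bonded to it. C2 also bears the chain that ends in the ester group. Its neighbour C4 bears a methyl group and H4, the hydrogen that moves. Reading the right side: the alkene `C/[CH:4]=[CH:2]/CCOC(C)=O` has C4 and C2 as its double-bond carbons, and the former H4 now sits on S7 in `CS[C:8](=[O:9])[SH:7]`. Three bonds are drawn as changing partners: H4-S7 forms, while H4-C4 and C2-O9 break. C4-C2 rises to a double bond, O9-C8 rises to a double bond, and C8-S7 drops to a single bond.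

Now the forecaster's reasoning. The forecaster pictured S7 taking H4 from C4 through a ring of six atoms. The forecaster reasoned that the barrier should lie above those of simple ionic steps and below bond homolysis. It thought the methyl group on C4 would weakly stabilize the developing alkene. It thought the ester group too remote to take part electronically. The forecaster inferred one figure for the barrier from these points. The forecaster expected C2-O9 to be moderately stretched at the transition state. It expected the H4-S7 distance there to be still longer than in the product. The forecaster reasoned that each bond should be partly made or broken, and that the transition state would be central.

On to the calculation, starting with the shape of the path. The path runs in one stage. The saddle point on it has a single imaginary frequency of 336i cm-1.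

How high does that saddle point lie? The setting, unless another is named: free energy (low modes after Grimme, 1 M), ωB97M-V/def2-TZVP//B3LYP-D3(BJ)/def2-SVP, the gas phase, with a barrier measured from the minimum at the reactant end of the path. The calculation gives a barrier of 30.5 kcal/mol in free energy (low modes after Grimme, 1 M) above the minimum at the reactant end of the path at ωB97M-V/def2-TZVP//B3LYP-D3(BJ)/def2-SVP in the gas phase. The blind forecast of 34.0 kcal/mol for the barrier in free energy (low modes after Grimme, 1 M) above the minimum at the reactant end of the path at ωB97M-V/def2-TZVP//B3LYP-D3(BJ)/def2-SVP in the gas phase lies 3.5 kcal/mol over the calculated value. Over the whole step there is a reaction energy of -3.1 kcal/mol in free energy (low modes after Grimme, 1 M) between the minima at the two ends of the path at ωB97M-V/def2-TZVP//B3LYP-D3(BJ)/def2-SVP in the gas phase.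

Next the geometry, bond by bond. For the carbon-oxygen bond, the optimised structures have a C2-O9 distance of 1.46 Å at the reactant end of the path and a C2-O9 distance of 2.15 Å at the transition state. The forecast of 2.02 Å for C2-O9 is 0.13 Å shorter than the calculated value and counts as a hit.

On the sulfur side, S7 holds the former H4 with an H4-S7 distance of 1.35 Å at the product end of the path. The saddle point has an H4-S7 distance of 1.86 Å at the transition state. The forecast of 1.62 Å for H4-S7 is 0.24 Å shorter than the calculated value.

The third bond, H4-C4, stands at an H4-C4 distance of 1.10 Å at the reactant end of the path and an H4-C4 distance of 1.22 Å at the transition state.

Now for the electronic side of the same structures. The charges are IAO charges and the bond orders are of Wiberg's kind, in the IAO basis, at B3LYP-D3(BJ)/def2-SVP. At the saddle point the three drawn bonds show a C2-O9 bond order of 0.25 at the transition state, an H4-C4 bond order of 0.61 and an H4-S7 bond order of 0.28. Around the ring the calculation also has a C4-C2 bond order of 1.30, an O9-C8 bond order of 1.53 and a C8-S7 bond order of 1.29. O9 carries a charge of -0.31 e on O9 at the reactant end of the path and a charge of -0.45 e on O9 at the transition state. C2 carries a charge of 0.09 e on C2 at the reactant end of the path and a charge of 0.10 e on C2 at the transition state.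

What moves in the mode that crosses the saddle point? H4-S7 makes up 47% of the stretching of the three forming and breaking bonds in the imaginary mode; C2-O9 makes up 31% of the stretching of the three forming and breaking bonds in the imaginary mode; H4-C4 makes up 22% of the stretching of the three forming and breaking bonds in the imaginary mode.

And the sequence along the path? Along the path C2-O9 changes before H4-S7, and along the path H4-C4 and H4-S7 change together.

How far has each bond come? C2-O9 has made 71% of its change in bond order at the transition state; H4-C4 has made 34% of its change in bond order; H4-S7 has made 28% of its change in bond order. The three forming and breaking bonds have made 44% of their change in bond order on average, with a synchronicity of 0.70 at the transition state.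

Last item in these notes, the overall look of the saddle point: the blind forecast that the transition state would be central holds: this is a central transition state.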